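Exam question: which bonds change in the step `O=[C:3]1[CH:6]=[C:1](c2ccccc2)[C@@H:5]1C1OCCO1>>O=[C:3]=[CH:6]/[C:1](c1ccccc1)=[CH:5]\C1OCCO1`, and how high is its barrier?

C3 carries the carbonyl oxygen, C1 carries the phenyl group, and C6 carries a single hydrogen. C5 carries a hydrogen and the dioxolane ring, joined through the ring's acetal carbon, the one between its two oxygens. C5 is also the stereocentre of the reactant as drawn. The reactant is a four-membered ring ketone with one carbon-carbon double bond in the ring. Within that ring, C3 is bonded to C6 and to C5, C1 is bonded to C6 and to C5, and the double bond joins C6 and C1. C5 and C3 are therefore neighbours: the carbon with the dioxolane ring stands directly beside the carbonyl carbon.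

The product side is an open chain that runs C3, C6, C1, C5. C3 is now doubly bonded both to its oxygen and to C6, so the end of the chain is a ketene. Reading the two sides against each other gives the answer to the first half of the question. C3-C5 breaks, so the ring opens, and no new bond forms between atoms that were apart. C3-C6 rises to a double bond. C1-C5 rises to a double bond, and C5 is then an alkene carbon, its stereocentre gone, while the drawn product fixes the geometry of that double bond. C6-C1 drops to a single bond. The phenyl group stays on C1 and the dioxolane ring stays on C5, and neither group has a bond on the list of changes.

The second half of the question concerns the energy of this ring opening. No structure was relaxed in a solvent: each number there rests on single points at the gas-phase geometries and is set against the gas phase; energies are electronic, at B3LYP-D3(BJ)/def2-SVP, the barrier counted from the minimum at the reactant end of the path; 0.5 kcal/mol or less counts as about the same. The calculation gives the ring opening a barrier of 28.2 kcal/mol in the gas phase. The conductor-like model raises the barrier by 2.0 kcal/mol in acetonitrile and raises it by 1.1 kcal/mol in toluene. SMD raises the barrier by 2.3 kcal/mol in acetonitrile and raises it by 1.5 kcal/mol in toluene. Which of the two continuum models is used, the conductor-like one or SMD, moves the barrier by no more than 0.5 kcal/mol for either solvent. The charges are IAO charges. The labelled atoms are C3, C6, C1 and C5, the carbons of the reactant's ring, and at them C3-C5 breaks and C3-C6, C1-C5 and C6-C1 change their bond order. The labelled atoms bear 0.23 e more charge, whatever its sign, at the transition state than at the reactant end of the path. Take 100 steps computed alike whose labelled atoms bear over 0.10 e more charge, signs aside, at the transition state: acetonitrile in the conductor-like model lowers the barrier in 62 of them, leaves it about the same in 21 and raises it in 17; this step is among the 17 with the higher barrier; in SMD acetonitrile raises this step's barrier.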